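`[CoH:1]<-1(<-[CH:6](COc2ccc(cc2)NC(C2CCC2)=O)=[CH2:3]1)(<-[C-:5]#[O+])(<-[C-]#[O+])<-[P:2](c1ccccc1)(C)C`

The organic partner is an allyl aryl ether, held side-on on Co1 through its alkene C6-C3. C6 carries the aryloxymethyl group, C3 is the bare terminal methylene, and the ring bears a cyclobutanecarboxamide para to the ether oxygen. Here is the step: `[CoH:1]<-1(<-[CH:6](COc2ccc(cc2)NC(C2CCC2)=O)=[CH2:3]1)(<-[C-:5]#[O+])(<-[C-]#[O+])<-[P:2](c1ccccc1)(C)C>>[Co:1]([C@H:6](COc1ccc(NC(=O)C2CCC2)cc1)[CH3:3])(<-[P:2](c1ccccc1)(C)C)(<-[C-:5]#[O+])<-[C-]#[O+]`. The step is a hydride shift from cobalt to the end carbon of a bound alkene. The ligands on Co1 at the start include dimethylphenylphosphine and two carbon monoxide ligands. At the start the alkene is already lined up with the bond from Co1 to H1. At the start P2 stands opposite H1 on Co1, and at the end it still stands opposite H1. The origin of both geometries and energies is OrbMol v2, which is a neural network potential; OrbMol v2 was fitted to ωB97M-V/def2-TZVPD, and a small network trained at this level on like steps corrected both geometries and energies. C3-H1 forms, and Co1-H1 and Co1-C3 pass into an agostic contact.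

The forecaster had the drawing, the kind of step, the method and a note on the starting form, and no number. The forecaster read the start as a saturated cobalt hydride needing little reorganisation, with the hydride only having to slide onto C3. It reasoned that the carbon monoxide ligands kept the metal electron-poor and the hydride mobile, while the donating phosphine weakened Co1-H1, and it took both effects as pointing to a low barrier. It mistakenly judged the side chain on C6 remote from the changing bonds, though the chain sits directly on a reacting carbon, and saw it as adding only some crowding near the phosphine, with the ether oxygen slightly strengthening the new bond from Co1 to C6. For the end it expected an electron-deficient alkyl with an open site and no alkene back-donation, helped a little by an agostic hydrogen from the new methyl group, and it called the step mildly uphill. It pictured the saddle point as a loose, slightly late transfer, with H1 still near the metal.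

Now the calculation. Values are gas-phase electronic energy, measured from the first minimum. The step passes over a saddle point 1.3 kcal/mol above the start. A single starting conformer stands behind the barrier. Counted from the start, the final form is 3.3 kcal/mol lower. Scoring the energies: the guess for the barrier, 9.0 kcal/mol, was 7.7 kcal/mol too high. For end minus start the forecast was 4.0 kcal/mol, 7.3 kcal/mol too high.

Follow the moving hydrogen first. C3-H1 is 1.65 Å in the transition structure and 1.21 Å in the product form. On C3-H1 at the transition state the forecaster named 1.62 Å, which is 0.03 Å too short. Co1-H1 moves from 1.47 Å in the reactant form to 1.49 Å in the transition structure and to 1.64 Å in the product form. The guess for Co1-H1 in the transition state, 1.53 Å, was 0.04 Å too long. The angle Co1-H1-C3 is 84° at the transition state. Next come the contacts from cobalt to carbon. In the reactant form Co1-C3 is 2.14 Å, at the saddle point 2.11 Å, in the product form 2.14 Å. Though it is not drawn, at the end H1 and C3 are still held by Co1, an agostic contact. Co1-C6 is 2.09 Å at the saddle point and 1.98 Å in the product form. Then the old alkene. At the saddle point C6-C3 reads 1.40 Å; it is 1.37 Å in the reactant form and 1.48 Å in the product form. Then the ligand shell on Co1. Co1-P2 runs from 2.21 Å in the reactant form to 2.18 Å in the transition structure and to 2.14 Å in the product form. In the reactant form Co1-C5 is 1.76 Å, at the transition state 1.79 Å, in the product form 1.82 Å.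

Last, the fine print. One barrier of the step, forward or back, lies near the error of the method. Electronic energies hold no zero-point energy, while a hydrogen moves in this step. The complex was computed as a singlet at all three points. Forms with the ligands rearranged were not computed. No other reactive group of the molecule was tested. Just this one step of the cycle was calculated. The calculation did not choose which carbon ends on cobalt; the drawing set it.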